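The ring of atoms in which the bonds change belongs to the saddle point of the reaction `CO[B:6](OC)[CH2:9]/[CH:2]=[CH:5]\C.FC(F)(F)[CH:8]=[O:1]>>CO[B:6](OC)[O:1][C@H:8](C(F)(F)F)[C@H:5](C)[CH:2]=[CH2:9]`: six atoms, B6, C9, C2, C5, C8 and O1, in a boat. Each of them can be found in the drawn structures. In the boron compound `CO[B:6](OC)[CH2:9]/[CH:2]=[CH:5]\C`, B6 bears two methoxy groups and the methylene carbon C9. C9 is joined to C2, and C2 is double-bonded to C5, which bears a methyl group. As drawn, C9 and that methyl group stand cis across the double bond. The aldehyde `FC(F)(F)[CH:8]=[O:1]` contributes its carbonyl carbon C8, which bears a trifluoromethyl group, and its oxygen O1.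

The changes can be read by walking round these atoms. The B6-O1 bond forms and the C9-B6 bond breaks, so boron exchanges its carbon neighbour for an oxygen. The C5-C8 bond forms at the methyl-bearing end of the chain, which is the end remote from boron. The chain therefore attaches through C5, and C9 becomes its free terminus. C5-C2 drops to a single bond, C2-C9 rises to a double bond, and O1-C8 drops to a single bond. Two bonds form, one breaks and three change their order, which accounts for all six links between neighbouring atoms.

In the product `CO[B:6](OC)[O:1][C@H:8](C(F)(F)F)[C@H:5](C)[CH:2]=[CH2:9]`, boron bears three oxygen atoms: those of the two methoxy groups and O1, which links B6 to C8. C8 bears the trifluoromethyl group and a hydrogen, C5 bears the methyl group and a hydrogen, and C2 and C9 make up a terminal vinyl group. C5 and C8 are both stereocentres as drawn. How high is the saddle point that separates these structures?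

No structure was relaxed in a solvent: each number there rests on single points at the gas-phase geometries and is set against the gas phase; energies are electronic, at B3LYP-D3(BJ)/def2-SVP, the barrier counted from the complex of the two partners; 0.5 kcal/mol or less counts as about the same. The calculation gives this step a barrier of 14.7 kcal/mol in the gas phase. With the conductor-like model, acetonitrile lowers the barrier by 0.8 kcal/mol; toluene lowers it by 0.4 kcal/mol: the second counts as about the same as in the gas phase. The two methoxy groups on B6 stand outside the six reacting atoms. With SMD, acetonitrile lowers the barrier by 0.8 kcal/mol; toluene lowers it by 0.3 kcal/mol: the second counts as about the same as in the gas phase. The conductor-like model and SMD lie within 0.5 kcal/mol of each other in the barrier, for each solvent. By charge is meant the IAO charge. As drawn, the labelled atoms are B6, O1, C8, C5, C2 and C9: at them the C5-C8 and B6-O1 bonds form, the C9-B6 bond breaks, C2-C9 rises to a double bond, C5-C2 drops to a single bond and O1-C8 drops to a single bond. At the transition state the labelled atoms bear 0.20 e less charge, signs aside, than at the reactant end of the path. Take 100 steps computed alike whose labelled atoms bear over 0.10 e less charge, signs aside, at the transition state: acetonitrile in the conductor-like model lowers the barrier in 30 of them, leaves it about the same in 35 and raises it in 35; this step is among the 30 with the lower barrier; in SMD acetonitrile lowers this step's barrier.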